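What a forecaster could see in this case was the structures alone, along with the bonds that change, the level and the medium; what it could not see was any number of the calculation. The step is drawn as `COC(=O)[C:6]#[N+:2][N-:4]C.CCOC(=O)C[C:8]#[CH:3]>>CCOC(=O)C[c:8]1[c:6](C(=O)OC)[n:2][n:4](C)[cH:3]1`. The step drawn here, read from left to right, is a 1,3-dipolar cycloaddition of a nitrile imine to an alkyne. Partner A is `C[N-:4][N+:2]#[C:6]C(=O)OC`, which bears N2, N4 and C6, and partner B is `[CH:3]#[C:8]CC(=O)OCC`, which bears C3 and C8.

The drawing can be read directly. In partner A, C6 carries the methyl ester and is triple-bonded to N2. N2 bears the formal positive charge and is joined to N4, which bears the formal negative charge and a methyl group. In partner B, C3 is the terminal carbon with its one hydrogen, triple-bonded to C8, and C8 carries a methylene group attached to the ethyl ester. Two bonds form, C6-C8 and N4-C3, and the atoms C6, N2, N4, C3 and C8 end up in one five-membered ring.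

The forecaster reasoned that the ester on C6 would draw electron density from the dipole and lower its frontier orbitals. That pull should raise the barrier somewhat above that of a parent nitrile imine. The forecaster judged the methylene group on C8 to be essentially neutral. It inferred its barrier from three things: a stabilised dipole, an unactivated alkyne and the entropic price of bringing two molecules together. For the geometry, the forecaster reasoned that C6 would be the softer terminus with the larger orbital coefficient. It expected the C6-C8 contact to be the shorter forming bond at the transition state. The N4-C3 contact should lag while the methyl-bearing N4 swung in to close the ring. The forecaster reasoned that closing the ring would make the step strongly downhill. An early transition state should follow, with both forming bonds still long.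

The calculation locates a saddle point with a single imaginary frequency of 357i cm-1. The optimised structure has C6-C8 measuring 2.35 Å at the transition state; the forecast of 2.25 Å for C6-C8 proved 0.10 Å too short, which counts as a hit. At the other terminus of partner A the geometry has N4-C3 measuring 2.42 Å. The forecast of 2.45 Å for N4-C3 proved 0.03 Å too long, which counts as a hit. The product end of the path has C6-C8 measuring 1.43 Å at the product end of the path and N4-C3 measuring 1.37 Å.

Turning to the electronic structure, by bond order is meant the Wiberg bond order in the IAO basis, by charge the IAO charge, at B3LYP-D3(BJ)/def2-SVP. The bond order of C6-C8 at the transition state, 0.21, and that of N4-C3, 0.19, are about the same. Inside the partners the saddle point shows a bond order of 1.51 for N2-N4 at the transition state, a bond order of 2.03 for C6-N2 and a bond order of 2.65 for C8-C3. C6-C8 has made 17% of its change in bond order, and N4-C3 has made 15% of its change in bond order. The two forming bonds have made 16% of their change in bond order on average, and the path has a synchronicity of 0.96 at the transition state. The blind forecast that the transition state would be early holds: this is an early transition state. Along the path the bonds change in one stage. Of the stretching of the two forming bonds in the imaginary mode, C6-C8 makes up 65%. Across the forming contacts, partner A has given up 0.03 e of charge at the transition state, and partner B has taken up 0.03 e of charge at the transition state. Among the frontier orbitals, the gap from the HOMO of partner B to the LUMO of partner A at B3LYP-D3(BJ)/def2-SVP, 6.2 eV, is smaller than the gap from the HOMO of partner A to the LUMO of partner B at B3LYP-D3(BJ)/def2-SVP, 6.6 eV.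

The energetics come next. Energies are given in free energy (low modes after Grimme, 1 M) at ωB97X-D/def2-TZVP//B3LYP-D3(BJ)/def2-SVP in the gas phase and a barrier is counted from the separated molecules, unless something else is named. Each partner has to change shape to reach the saddle point, and the electronic distortion energy of partner A at B3LYP-D3(BJ)/def2-SVP in the gas phase, 12.2 kcal/mol, is larger than that of partner B, 6.5 kcal/mol. Against that stands an electronic interaction energy of -17.2 kcal/mol between the two distorted partners at the transition state at B3LYP-D3(BJ)/def2-SVP in the gas phase. Between the two ends of the step lies a -97.1 kcal/mol reaction energy in free energy (low modes after Grimme, 1 M) between the separate, relaxed molecules of the two sides at ωB97X-D/def2-TZVP//B3LYP-D3(BJ)/def2-SVP in the gas phase. For the height of the saddle point itself, level after level on the same structures (the saddle point and the minima on both sides, from B3LYP-D3(BJ)/def2-SVP), the barrier in free energy (low modes after Grimme, 1 M) above the separated molecules in the gas phase reads 14.8 kcal/mol at B3LYP-D3(BJ)/def2-SVP, 23.1 kcal/mol at B3LYP/6-31G(d), 17.8 kcal/mol at M06-2X/6-31G(d), 18.6 kcal/mol at ωB97X-D/def2-SVP and 22.9 kcal/mol at ωB97X-D/def2-TZVP. The blind forecast of 22.0 kcal/mol for the barrier in free energy (low modes after Grimme, 1 M) above the separated molecules at ωB97X-D/def2-TZVP//B3LYP-D3(BJ)/def2-SVP in the gas phase proved 0.9 kcal/mol too low, which counts as a hit.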